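Which groups sit on or next to the reacting atoms of `C[Si](C)(C)C[C:3](=[CH2:5])[CH-:9][N+:1]#[C:2]C>>C[Si](C)(C)C[C:3]1=[CH:9][N:1]=[C:2](C)[CH2:5]1`? A methyl group stands on C2. A trimethylsilylmethyl group stands on C3, the carbon that carries the methylene end C5, and its silicon atom lies one methylene away from C3.

The step drawn here, read from left to right, is a 1,5-electrocyclisation of a C-vinyl nitrile ylide.

What is the molecule on the left? It is the open chain `[CH2:5]=[C:3]([CH-:9][N+:1]#[C:2]C)C[Si](C)(C)C`, and it carries two formal charges: C9 is negative and N1 is positive. Five atoms form its reacting backbone, running from C2 through N1, C9 and C3 to C5. N1 is triply bonded to C2, and C3 is doubly bonded to C5.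

What is the molecule on the right? It is `CC1=NC=C(C[Si](C)(C)C)C1`, a neutral five-membered ring that holds one nitrogen atom. The trimethylsilylmethyl group stands outside this ring.

Which bond is new, and which is gone? C2-C5 forms, joining the two ends of the backbone. No connection between two atoms is gone as drawn.

What becomes of the multiple bonds? C3-C5 drops to a single bond, and C9-C3 rises to a double bond. C2-N1, triple on the left, is drawn double on the right. The right side carries neither formal charge.

Geometries, harmonic frequencies and energies are all computed at B3LYP-D3(BJ)/def2-SVP in the gas phase; throughout this class one molecule becomes another; the two reaction energies told here are taken between the reactant and the product, each at its lowest located minimum, as the product side's energy less the reactant side's; free energies are for ideal gases at 298.15 K, each species at 1 atm. A correction of +2.6 kcal/mol leads from this step's reaction energy of -39.6 kcal/mol in electronic energy to -37.0 kcal/mol in free energy. By itself the entropy term is +1.7 kcal/mol: no molecule is gained or lost, so little free motion is traded for vibration or back; the rest of the correction, +0.9 kcal/mol, is zero-point energy and thermal enthalpy. Whatever the class, over 14,077 computed steps in which one molecule becomes another, the largest with 26 non-hydrogen atoms, around a median of 0.0 kcal/mol, four in five of the corrections lie from -1.7 kcal/mol to +2.8 kcal/mol; without a class to go by, the estimate is the electronic reaction energy itself, give or take 2.8 kcal/mol. Within the class, over 99 counted steps, the correction has its median at +3.4 kcal/mol; +2.6 kcal/mol to +4.0 kcal/mol holds four of five; this step lies at the lower end of that range. Knowing the class sharpens the estimate: add 3.4 kcal/mol to the electronic reaction energy of a further step to reach the one in free energy, margin 0.8 kcal/mol, as far as that range reaches from the median; the two margins come from how far the corrections scatter; the error of the level itself is in neither. On this step the coarser rule adds nothing: -39.6 kcal/mol against -37.0 kcal/mol computed, 2.6 kcal/mol apart, inside the coarser rule's margin of 2.8 kcal/mol. The class's rule, worked likewise: -39.6 kcal/mol plus 3.4 kcal/mol gives -36.2 kcal/mol, 0.8 kcal/mol from the computed -37.0 kcal/mol, inside the class's margin of 0.8 kcal/mol; the nearer estimate is the class's. With the geometries unchanged, a better level, ωB97M-V/def2-TZVP, gives this step an electronic reaction energy of -48.5 kcal/mol.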